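`C[O:1][C:4](=O)/[N:5]=[C:8](/C)O`

C8-O1 forms and C4-O1 breaks. That is the core of it. I start from `C[O:1][C:4](=O)/[N:5]=[C:8](/C)O` and I want `C[O:1][C:8](C)(O)[N:5]=[C:4]=O`. The methoxy oxygen O1 sits on the carbonyl carbon C4. It has to move across to C8, the carbon that carries the methyl and the hydroxyl group. N5 lies between C4 and C8. In the drawn structures C8-N5 drops to a single bond and C4-N5 rises to a double bond. I count the reacting atoms: O1, C4, N5, C8. They form a ring of four atoms at the transition state.

How high is the barrier for this shift? And how long does a molecule wait before going over the barrier?

I fix the convention: the level is ωB97M-V/def2-TZVP//B3LYP-D3(BJ)/def2-SVP in the gas phase and the energies are given in free energy (low modes after Grimme, 1 M), unless something else is named; a barrier is counted from the minimum at the reactant end of the path. The calculation gives a barrier in free energy (low modes after Grimme, 1 M) above the minimum at the reactant end of the path at ωB97M-V/def2-TZVP//B3LYP-D3(BJ)/def2-SVP in the gas phase that comes to 39.6 kcal/mol.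

Now I translate that into time. A rate constant here is what transition state theory gives for a free-energy barrier at one temperature, for the gas phase. A half-life is the time after which half of the starting molecules are left at that rate constant. Only one molecule reacts, so no partner's concentration enters.

From the computed barrier I get an Eyring rate constant of 4.2 x 10^-10 s-1 at 393 K (120 °C), from the free energy (low modes after Grimme, 1 M) barrier carried to that temperature. This rate constant yields a half-life of 52.6 y at 393 K (120 °C), from the free energy (low modes after Grimme, 1 M) barrier carried to that temperature. Such a time is longer than a working life.

I keep one caution beside these figures. None of these times is sharper than the barrier behind it, and a barrier at this level may be off by 3 to 5 kcal/mol, which at room temperature is a factor of about 160 to 4,600 in rate.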